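`C[S@@:4](=O)[O:3][CH2:9][C:5](C1CC1)=[CH2:8]`

Five atoms form the ring at the saddle point: S4, O3, C9, C5 and C8. The step as drawn is `C[S@@:4](=O)[O:3][CH2:9][C:5](C1CC1)=[CH2:8]>>C[S@:4](=O)([CH2:8][C:5](C1CC1)=[CH2:9])=[O:3]`. The step drawn here, read from left to right, is a [2,3] rearrangement of an allyl sulfinate to an allyl sulfone.

I read the left side. S4 carries a methyl group, a doubly bonded oxygen and O3. O3 is bonded to C9, a methylene carbon. C9 is bonded to C5, which also bears the cyclopropyl ring. C5 is double-bonded to C8, the methylene end. Now the right side. S4 is bonded directly to C8, and both oxygens are doubly bonded to S4. So C8-S4 forms and C9-O3 breaks. C5-C9 rises to a double bond. C8-C5 drops to a single bond. O3-S4 rises to a double bond. The cyclopropyl ring and the methyl group stay as drawn.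

I have the structures, so I turn to the energies. The saddle point and the minima on both sides were optimised at B3LYP-D3(BJ)/def2-SVP. Every other level is a single point on those structures. Here the level is B3LYP-D3(BJ)/def2-SVP in the gas phase, energies are told in electronic energy and a barrier is measured from the reactant at its lowest located minimum, save where something else is named. Three questions are open. How far does each other level shift the barrier? How high is the barrier at each level? What does the reaction energy come to at each?

I start with the shifts. Two of the other levels share a functional and differ in basis set. I take that pair to begin with, and in electronic energy in the gas phase, the change from B3LYP-D3(BJ)/def2-SVP to M06-2X/6-311+G(d,p)//B3LYP-D3(BJ)/def2-SVP raises the barrier, counted from the reactant at its lowest located minimum, by 5.9 kcal/mol. Now the other basis set: in electronic energy in the gas phase, the change from B3LYP-D3(BJ)/def2-SVP to M06-2X/def2-TZVP//B3LYP-D3(BJ)/def2-SVP raises the barrier, counted from the reactant at its lowest located minimum, by 2.0 kcal/mol. Two levels remain, each with a functional of its own. Next in line, in electronic energy in the gas phase, the change from B3LYP-D3(BJ)/def2-SVP to ωB97M-V/def2-TZVP//B3LYP-D3(BJ)/def2-SVP moves the barrier, counted from the reactant at its lowest located minimum, by 0.6 kcal/mol: the two values count as about the same. To finish the shifts, in electronic energy in the gas phase, the change from B3LYP-D3(BJ)/def2-SVP to ωB97X-D/def2-TZVP//B3LYP-D3(BJ)/def2-SVP moves the barrier, counted from the reactant at its lowest located minimum, by 0.9 kcal/mol: the two values count as about the same.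

With the shifts told, I write out the barriers themselves, in the same order of levels. Keeping the structures of the saddle point and of the minima on both sides as B3LYP-D3(BJ)/def2-SVP gave them, the barrier in electronic energy above the reactant at its lowest located minimum in the gas phase is 36.0 kcal/mol at B3LYP-D3(BJ)/def2-SVP, 41.9 kcal/mol at M06-2X/6-311+G(d,p), 38.0 kcal/mol at M06-2X/def2-TZVP, 36.6 kcal/mol at ωB97M-V/def2-TZVP and 35.1 kcal/mol at ωB97X-D/def2-TZVP.

Now the reaction energies, in that order. The starting level has a reaction energy of 2.5 kcal/mol at B3LYP-D3(BJ)/def2-SVP in the gas phase, in electronic energy, between the reactant and the product, each at its lowest located minimum. Next I write down a reaction energy of -0.1 kcal/mol at M06-2X/6-311+G(d,p)//B3LYP-D3(BJ)/def2-SVP in the gas phase, in electronic energy, between the reactant and the product, each at its lowest located minimum. The other basis set brings a reaction energy of -10.7 kcal/mol at M06-2X/def2-TZVP//B3LYP-D3(BJ)/def2-SVP in the gas phase, in electronic energy, between the reactant and the product, each at its lowest located minimum. I note a reaction energy of -12.8 kcal/mol at ωB97M-V/def2-TZVP//B3LYP-D3(BJ)/def2-SVP in the gas phase, in electronic energy, between the reactant and the product, each at its lowest located minimum. Last stands a reaction energy of -15.5 kcal/mol at ωB97X-D/def2-TZVP//B3LYP-D3(BJ)/def2-SVP in the gas phase, in electronic energy, between the reactant and the product, each at its lowest located minimum.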